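`[CH:6]#[N+:4][CH2-:7].N#CC[CH:5]=[CH2:1]>>N#CC[C@H:5]1[CH:6]=[N:4][CH2:7][CH2:1]1`

`[CH:6]#[N+:4][CH2-:7].C[Si](C)(C)O[CH:5]=[CH2:1]>>C[Si](C)(C)O[C@@H:5]1[CH:6]=[N:4][CH2:7][CH2:1]1`

One class holds both reactions shown: taken from left to right as drawn, either one is a 1,3-dipolar cycloaddition of a nitrile ylide to an alkene.

Single change between the two: the group on C5. The left-hand side of each reaction holds two separate molecules. One is the nitrile ylide, with N4 between C6 and C7, a positive charge drawn on N4 and a negative charge on C7. The other is an alkene, C5 double-bonded to C1. The right-hand side holds one molecule, a five-membered ring with one nitrogen and no formal charges. Going round it: C5, C6, N4, C7, C1, back to C5. Same bond changes for both members: C6-C5 and C7-C1 are new bonds, and C5-C1 drops to a single bond. The ylide's carbon-nitrogen triple bond is drawn as a double bond in the ring. No bond of the left-hand side is gone outright. In the cyanomethyl member, C5 carries a methylene carbon, and the cyano group hangs on that carbon, one atom further off. In the trimethylsiloxy member, C5 carries an oxygen, and the silicon with its three methyl groups hangs on that oxygen. On both sides of each reaction, the group stands directly on C5, one of the atoms whose bonds change.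

Reaction energies are ranked with their signs, the more negative being the lower, and not ranked at 1.0 kcal/mol or less apart; the same structures, optimised at B3LYP-D3(BJ)/def2-SVP, are used for both kinds of energy, and the harmonic frequencies come from that level; a reaction energy is, for both members, the difference between the separate, relaxed molecules of the two sides, left-hand side subtracted from right-hand side; only the kind of energy changes; level and medium stay B3LYP-D3(BJ)/def2-SVP and the gas phase; in the free energies the temperature is 298.15 K and each molecule is an ideal gas at 1 atm; two molecules end as one in both reactions: translation and rotation are given up for vibration, a loss of entropy that the free energy counts and the electronic energy does not.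

In electronic energy, -70.5 kcal/mol is computed as the reaction energy of the cyanomethyl member, -66.0 kcal/mol as that of the trimethylsiloxy member; the difference comes to 4.5 kcal/mol, and the lower value belongs to the cyanomethyl member.

In free energy the cyanomethyl member shows a reaction energy of -51.6 kcal/mol, the trimethylsiloxy member one of -47.8 kcal/mol; the two differ by 3.8 kcal/mol, with the cyanomethyl member the lower.

The difference, the trimethylsiloxy member's reaction energy less the cyanomethyl member's, is what a formal exchange would cost or give: the trimethylsiloxy member's reaction forwards together with the cyanomethyl member's backwards.

As the kind of energy changes, the cyanomethyl member's reaction energy shifts by +18.9 kcal/mol, the trimethylsiloxy member's by +18.2 kcal/mol; the difference reads +4.5 kcal/mol in electronic energy and +3.8 kcal/mol in free energy and so changes by 0.7 kcal/mol.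

In this class, where 328 pairs of 315 reactions are counted, by size, reaction energies shift by 19.5 kcal/mol in the median and differences change by 0.5 kcal/mol; eight in ten differences change by no more than 0.9 kcal/mol; a lower member can be named in electronic energy in 225 pairs: in free energy the same member is lower in 198, the other in none, and the call is too close in 27; this pair was itself counted for the class.

On a further pair from this class, carry the difference in electronic energy over unchanged; eight times out of ten the difference in free energy lies within 0.9 kcal/mol of that; of the 225 ranked pairs the ranking survives in 198; for a single reaction energy the median shift is 19.5 kcal/mol: at least twice a difference's 0.5 kcal/mol; agreement between the two settings is counted; the accuracy of the harmonic treatment is a separate matter.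

Held against that rule, this pair's difference changes by 0.7 kcal/mol, within the rule's 0.9 kcal/mol; the cyanomethyl member stays the lower member, in electronic energy and in free energy.

How often such an estimate holds was counted on some computed cases of the class; for further cases it may hold less often.

With the geometries unchanged, a better level, ωB97M-V/def2-TZVP, gives electronic reaction energies of -76.2 kcal/mol for the cyanomethyl member and -73.1 kcal/mol for the trimethylsiloxy member.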